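`CC[C:7]1=[C:2](C)[CH2:4][S@:8](=O)[O:9][CH2:3]1>>CC[C:7]([C:2](C)=[CH2:4])=[CH2:3].O=[S:8]=[O:9]`

`COC(=O)[C:7]1=[C:2](C)[CH2:4][S@:8](=O)[O:9][CH2:3]1>>COC(=O)[C:7]([C:2](C)=[CH2:4])=[CH2:3].O=[S:8]=[O:9]`

Each of the two reactions drawn here, read from left to right, is a retro-hetero-Diels-Alder loss of sulfur dioxide from a sultine to a diene.

What stays the same in both reactions is the ring and the bonds that change in it. Each reactant is a six-membered sultine whose ring runs from C7 through C2, C4, S8, O9 and C3 back to C7, with a double bond between C7 and C2, a methyl group on C2 and an exocyclic oxygen on the sulfur S8. In the ethyl member and the methoxycarbonyl member alike, C4-S8 breaks and C3-O9 breaks. No new bond closes between atoms that stood apart. C4-C2 rises to a double bond, C7-C3 rises to a double bond, C2-C7 drops to a single bond, and O9-S8 rises to a double bond. In each member the reacting atoms of the transition state form a ring of six atoms, with the shape exo. The one group that differs stands on C7: an ethyl group in the ethyl member, a methoxycarbonyl group in the methoxycarbonyl member. C7 is itself a reacting atom, and it is bonded to C3, the carbon that parts from O9. The products are sulfur dioxide and an open-chain diene with methylene ends at C3 and C4, the methyl group on C2 and the varied group on C7.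

The two barriers have the same kind of zero: the reactant at its lowest located minimum; each structure is the one optimised at B3LYP-D3(BJ)/def2-SVP, whatever the level of its energy; gaps of 1.0 kcal/mol or less are left uncalled; the barriers are given in electronic energy, in the gas phase. At B3LYP/def2-SVP the calculation gives 22.0 kcal/mol for the ethyl member and 19.5 kcal/mol for the methoxycarbonyl member: the two lie 2.5 kcal/mol apart, and the methoxycarbonyl member has the lower barrier. The barriers at B3LYP-D3(BJ)/def2-SVP are 22.1 kcal/mol for the ethyl member and 18.9 kcal/mol for the methoxycarbonyl member; between the two lies a gap of 3.2 kcal/mol, the methoxycarbonyl member being the lower. From B3LYP/def2-SVP to B3LYP-D3(BJ)/def2-SVP the ethyl member's barrier moves by +0.1 kcal/mol and the methoxycarbonyl member's by -0.6 kcal/mol; taken as the methoxycarbonyl member's barrier less the ethyl member's, the gap is -2.5 kcal/mol at B3LYP/def2-SVP and -3.2 kcal/mol at B3LYP-D3(BJ)/def2-SVP, a move of 0.7 kcal/mol. Taking the counted pairs of the class together, 310 pairs of 270 reactions, a barrier's move has a median size of 0.6 kcal/mol, a gap's move one of 0.2 kcal/mol, and eight of ten gaps move by no more than 0.7 kcal/mol; of the 170 pairs with a called gap at B3LYP/def2-SVP the order is the same at B3LYP-D3(BJ)/def2-SVP for 147, the other way round for none and too close to call for 23; this pair is one of those counted. As for a further pair of this class, the gap at B3LYP-D3(BJ)/def2-SVP is estimated as the gap at B3LYP/def2-SVP, plus or minus 0.7 kcal/mol in eight cases of ten; a barrier by itself moves by 0.6 kcal/mol in the median, at least twice as far as a gap (0.2 kcal/mol); these numbers leave aside how near either level comes to the truth. This pair's own move of the gap, 0.7 kcal/mol, lies within the 0.7 kcal/mol that covers eight cases of ten; the methoxycarbonyl member has the lower barrier at B3LYP/def2-SVP and at B3LYP-D3(BJ)/def2-SVP alike: the order holds.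

How often such an estimate holds was counted on some computed cases of the class; for further cases it may hold less often.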